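What happens to the bonds in the step `CC(C)(C)c1c[n:9][c:4]([N:1]=[N+:6]=[N-:3])s1>>CC(C)(C)c1c[n:9]2[c:4](s1)[n:1][n:6][n:3]2`, and how high is its barrier? The azide group sits on C4, and C4 is bonded to both N9 and the ring sulfur. The tert-butyl group stands on the other ring carbon bonded to sulfur. The azide chain runs from C4 through N1 and N6 to its terminal nitrogen, N3. Joining N3 to N9 makes a new ring of N9, C4, N1, N6 and N3, so the two rings share N9-C4. One bond forms, N9-N3, and no bond breaks.

The step drawn here, read from left to right, is an azide-tetrazole ring closure.

The forecaster reasoned that the azide would have to bend away from a near-linear shape to reach N9. It judged that this bending would be a main cost of the step. The forecaster reasoned that the redistribution of charge would add to that cost. The new bond should be only partly formed when these costs reach their peak.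

The optimised geometry places N9-N3 at 1.95 Å at the transition state, and the path ends with N9-N3 at 1.35 Å at the product end of the path. The blind forecast of 2.10 Å for N9-N3 at the transition state was 0.15 Å too long, which counts as a hit.

To gauge how far each bond has changed: the bond orders are of Wiberg's kind, in the IAO basis and the charges are IAO charges, at B3LYP-D3(BJ)/def2-SVP. The new bond shows a bond order of 0.48 for N9-N3 at the transition state, and N9-N3 stands at 39% of its change in bond order. In the closing ring the calculation has a bond order of 1.23 for C4-N1, a bond order of 1.47 for N9-C4 and a bond order of 2.08 for N6-N3. The two ends of the new bond begin as N9 with a charge of -0.32 e at the reactant end of the path and N3 with a charge of -0.12 e. Next come N9 with a charge of -0.21 e at the transition state and N3 with a charge of -0.05 e. This is an early transition state, and the path has a single stage.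

Now the energy of the step. Throughout, barriers are counted from the reactant at its lowest located minimum; unless something else is named they are given in electronic energy, in the gas phase, at B3LYP-D3(BJ)/def2-TZVP//B3LYP-D3(BJ)/def2-SVP. The climb comes out as a barrier of 23.1 kcal/mol in electronic energy above the reactant at its lowest located minimum at B3LYP-D3(BJ)/def2-TZVP//B3LYP-D3(BJ)/def2-SVP in the gas phase. The blind forecast of 24.0 kcal/mol for the barrier in electronic energy above the reactant at its lowest located minimum at B3LYP-D3(BJ)/def2-TZVP//B3LYP-D3(BJ)/def2-SVP in the gas phase was 0.9 kcal/mol too high, which counts as a hit. The step ends with a 4.6 kcal/mol reaction energy in electronic energy between the separate, relaxed molecules of the two sides at B3LYP-D3(BJ)/def2-TZVP//B3LYP-D3(BJ)/def2-SVP in the gas phase. On the same geometries the more reliable ωB97M-V/def2-TZVP gives this step a reaction energy of -2.2 kcal/mol. Whether the step is uphill or downhill therefore depends on the level.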